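What could the forecaster see, and what not? It had the structures, the bonds that change, the level and the medium in front of it, and the numbers of the calculation stayed hidden from it. The reaction as drawn is `C[CH:3]([CH3:5])[S@:4](C)=[N:1]C(=O)c1ccncc1>>C[CH:3]=[CH2:5].C[S:4][NH:1]C(=O)c1ccncc1`. As drawn, from left to right, this step is a syn elimination of a sulfilimine over five centres, the nitrogen taking the beta hydrogen, giving an alkene and a sulfenamide.

Start with what the drawing settles. C3 carries a methyl group, C5 and S4. S4 carries a second methyl group and is double-bonded to N1, and N1 bears the acyl group attached to the pyridine ring. H5 sits on C5. As drawn, H5-N1 forms, H5-C5 breaks, C3-S4 breaks, S4-N1 drops to a single bond, and C5-C3 rises to a double bond. The drawing leaves three things open: how high the barrier is, how stretched the bonds are at the saddle point, and where on the path that point lies.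

The forecaster reasoned that the acyl group on N1 would make the nitrogen a less eager acceptor of the proton, and that this would raise the barrier. It reasoned that the polar sulfur-nitrogen bond would still leave N1 a competent base. It expected a somewhat weak C3-S4 bond at a secondary carbon. The forecaster concluded that these effects would partly offset each other in the barrier. The forecaster reasoned that a cyclic hydrogen transfer of this kind would be fairly synchronous. It expected H5 to stand at the same distance from C5 and from N1. The forecaster concluded that the transition state would be central.

How high, then, is the climb? To begin with, here the level is ωB97M-V/def2-TZVP//B3LYP-D3(BJ)/def2-SVP in the gas phase, energies are told in electronic energy and a barrier is measured from the minimum at the reactant end of the path, save where something else is named. Does a surrounding medium move the barrier? At B3LYP-D3(BJ)/def2-SVP, in electronic energy, the SMD (solvation model based on density) continuum model of acetonitrile in place of the gas phase raises the barrier, counted from the reactant at its lowest located minimum, by 1.1 kcal/mol. At B3LYP-D3(BJ)/def2-SVP, in electronic energy, the SMD (solvation model based on density) continuum model of toluene in place of the gas phase moves the barrier, counted from the reactant at its lowest located minimum, by 0.1 kcal/mol: the two values count as about the same. How much does the figure depend on the method? The barrier in electronic energy above the minimum at the reactant end of the path in the gas phase, always with the saddle point and the minima on both sides as optimised at B3LYP-D3(BJ)/def2-SVP, comes to 24.7 kcal/mol at B3LYP-D3(BJ)/def2-SVP, 27.1 kcal/mol at B3LYP/6-31G(d), 28.4 kcal/mol at B3LYP-D3(BJ)/def2-TZVP, 31.0 kcal/mol at M06-2X/6-311+G(d,p) and 35.0 kcal/mol at ωB97M-V/def2-TZVP. The blind forecast of 27.0 kcal/mol for the barrier in electronic energy above the minimum at the reactant end of the path at ωB97M-V/def2-TZVP//B3LYP-D3(BJ)/def2-SVP in the gas phase came out 8.0 kcal/mol too low.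

What separates the two ends of the path? Here the calculation has a reaction energy that comes to -0.2 kcal/mol in electronic energy between the minima at the two ends of the path at ωB97M-V/def2-TZVP//B3LYP-D3(BJ)/def2-SVP in the gas phase.

Next comes the geometry, and the hydrogen has to be located from both sides. On the carbon side, the path opens with H5-C5 measuring 1.10 Å at the reactant end of the path, and the saddle point has H5-C5 measuring 1.30 Å at the transition state. The forecast of 1.35 Å for H5-C5 came out 0.05 Å too long, which counts as a hit.

On the nitrogen side, the path ends with H5-N1 measuring 1.02 Å at the product end of the path, and the optimised saddle point has H5-N1 measuring 1.41 Å at the transition state. The forecast of 1.35 Å for H5-N1 came out 0.06 Å too short, which counts as a hit.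

What of the carbon-sulfur bond? The computed path opens with C3-S4 measuring 1.89 Å at the reactant end of the path and reaches C3-S4 measuring 2.47 Å at the transition state. How do the reacting atoms lie to one another? The saddle point has an angle H5-C5-C3-S4 of 3° at the transition state.

Distances alone leave open how much bonding remains, so bond orders and charges have to be consulted. For these, by bond order is meant the Wiberg bond order in the IAO basis, by charge the IAO charge, at B3LYP-D3(BJ)/def2-SVP. The saddle point carries an H5-N1 bond order of 0.37 at the transition state, an H5-C5 bond order of 0.53 and a C3-S4 bond order of 0.38. Between the two carbons stands a C5-C3 bond order of 1.35. The bond order of H5-C5 at the transition state, 0.53, is larger than that of C3-S4, 0.38.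

Where does the charge go? At S4 the path runs from a charge of 0.84 e on S4 at the reactant end of the path to a charge of 0.49 e on S4 at the transition state. At N1 it runs from a charge of -0.68 e on N1 at the reactant end of the path to a charge of -0.56 e on N1 at the transition state. At C3 it runs from a charge of -0.17 e on C3 at the reactant end of the path to a charge of -0.05 e on C3 at the transition state.

One question remains: how far has each bond come at the saddle point? H5-N1 has covered 43% of the way to its product bond order, and H5-C5 has covered 46% of the way to its product bond order. C3-S4 has covered 55% of the way to its product bond order. H5-C5 and H5-N1 are about equally far along at the transition state. Along the path the bonds change in one stage, and along the path H5-C5 and H5-N1 change together. The three forming and breaking bonds have made 48% of their change in bond order on average at the transition state, with a synchronicity of 0.92 at the transition state. As to the place of the saddle point on the path, the blind forecast that the transition state would be central holds: the saddle point is central.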